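At the reactant end of the path stands `CC[S+]([CH-]c1ccncc1)CC`. Its sulfur atom is drawn cationic and holds three carbons: those of two ethyl groups and an anionic carbon that bears one hydrogen and a pyridine ring. The labelled reaction tells what is to happen: `CC[S@+:7]([CH2:6][CH3:4])[CH-:3]c1ccncc1>>[CH2:4]=[CH2:6].CC[S:7][CH2:3]c1ccncc1`. Here S7 is the sulfur, C3 the anionic carbon, C6 the methylene carbon of one ethyl group and C4 the methyl carbon of that group, with H4 among its hydrogens. The atoms C3, S7, C6, C4 and H4 make one chain, and the reaction joins its two ends. As drawn, from left to right, this step is an alpha',beta elimination of a free sulfonium ylide over five centres, the ylide carbon taking the beta hydrogen, giving an alkene and a sulfide.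

Three drawn bonds are at stake. H4-C3 forms, H4-C4 breaks and C6-S7 breaks, while C4-C6 rises to a double bond. The other ethyl group stays on S7, and the products are `C=C` and `CCSCc1ccncc1`.

Two conventions hold from here on. Throughout, the level here is B3LYP-D3(BJ)/def2-SVP in the gas phase and the kind of energy electronic energy, save where another is named; a barrier is measured from the minimum at the reactant end of the path. Likewise, by bond order is meant the Wiberg bond order in the IAO basis, by charge the IAO charge. The atoms to look at now are H4, C3, C4, C6 and S7. The calculation finds that the point at 1% of the stretch of the path in which the bonds change has an electronic energy at B3LYP-D3(BJ)/def2-SVP in the gas phase of 3.7 kcal/mol above the minimum at the reactant end of the path, with 2.41 Å for H4-C3 (bond order 0.02), 1.11 Å for H4-C4 (0.93), 1.95 Å for C6-S7 (0.75).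

Where does the transition state lie on this stretch? The transition state is reached at 57% of the stretch of the path in which the bonds change.

How far have the three bonds changed by then? The three forming and breaking bonds have made 41% of their change in bond order at the transition state, on average: by that measure (under 40% early, over 60% late) it is central; where it lies on the way, in per cent of the stretch, is another measure.

What do H4-C3, H4-C4 and C6-S7 look like at that point? The point at 57% of the stretch of the path in which the bonds change has an electronic energy at B3LYP-D3(BJ)/def2-SVP in the gas phase of 14.3 kcal/mol above the minimum at the reactant end of the path, with 1.60 Å for H4-C3 (bond order 0.30), 1.25 Å for H4-C4 (0.62), 2.46 Å for C6-S7 (0.37).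

How high is this transition state? The path has a barrier above the minimum at the reactant end of the path, in electronic energy at B3LYP-D3(BJ)/def2-SVP in the gas phase that comes to 14.3 kcal/mol. Beside it stands a barrier above the minimum at the reactant end of the path, in electronic energy at ωB97M-V/def2-TZVP//B3LYP-D3(BJ)/def2-SVP in the gas phase that comes to 24.0 kcal/mol.

Do H4-C3 and H4-C4 change together or one after the other? Along the path H4-C4 and H4-C3 change together.

At what point of the stretch is each of the two half changed? H4-C3 is half changed at 61% of the stretch of the path in which the bonds change, and H4-C4 is half changed at 60% of that stretch.

And where is C6-S7 half changed? C6-S7 is half changed at 52% of that stretch. The path has a single stage.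

The closing look goes to H4, C4 and S7. On the computed path, the point at 99% of the stretch of the path in which the bonds change has an electronic energy at B3LYP-D3(BJ)/def2-SVP in the gas phase of 12.5 kcal/mol below the minimum at the reactant end of the path, with 1.11 Å for H4-C3 (bond order 0.89), 2.12 Å for H4-C4 (0.04), 2.83 Å for C6-S7 (0.06). In the calculation, at 99% of that stretch the path is not yet at its end: the energy there lies 7.6 kcal/mol above the minimum at the product end of the path. The step carries a -20.1 kcal/mol reaction energy between the minima at the two ends of the path, in electronic energy at B3LYP-D3(BJ)/def2-SVP in the gas phase.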